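Question: trace, bond by bond, how the six-membered ring and the alkyne of the step below become a new ring and dinitrogen.

The step as drawn is `C[c:5]1nc[cH:7][n:9][n:4]1.Br[C:2]#[CH:1]>>C[c:5]1nc[cH:7][cH:1][c:2]1Br.[N:9]#[N:4]`. In `C[c:5]1nc[cH:7][n:9][n:4]1` the methyl group sits on C5, and the ring neighbours of C5 are N4 and an unlabelled nitrogen. C7 carries one hydrogen, and its ring neighbours are N9 and an unlabelled carbon. N4 and N9 are bonded to each other, so C5 and C7 are linked through N4 and N9 on one side of the ring and through the unlabelled pair of atoms on the other. In `Br[C:2]#[CH:1]` bromine sits on C2 and hydrogen on C1. Two bonds must form, C5-C2 and C7-C1, and two must break, C5-N4 and N9-C7. The atoms N4 and N9 then leave as `N#N`. What stays is `C[c:5]1nc[cH:7][cH:1][c:2]1Br`, a ring of six atoms with one nitrogen. In that ring C2, with the bromine, stands next to C5, with the methyl group, and C1, with its hydrogen, stands next to C7.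

The step drawn here, read from left to right, is a Diels-Alder reaction of a triazine or pyridazine with an alkyne in which dinitrogen leaves in the same kinetic step. From the saddle point the path followed at this level leads down to the aromatic ring and dinitrogen and passes the bicyclic adduct's geometry without stopping at a minimum.

Throughout this answer, energies are given in electronic energy at B3LYP-D3(BJ)/def2-SVP in the gas phase and a barrier is counted from the complex of the two partners, unless something else is named. In the same way, bond orders are Wiberg bond orders in the IAO basis and charges are IAO charges.

Where does the transition state lie? The transition state comes at 17% of the stretch of the path in which the bonds change. The climb to that saddle point comes out as a barrier of 26.1 kcal/mol at B3LYP-D3(BJ)/def2-SVP in the gas phase, in electronic energy, above the complex of the two partners. A second figure for the same climb is a barrier of 29.0 kcal/mol at ωB97M-V/def2-TZVP//B3LYP-D3(BJ)/def2-SVP in the gas phase, in electronic energy, above the complex of the two partners. How far have the bond changes come at that point? Judged by how far the bond changes have come at the transition state, 19% on average (under 40% early, over 60% late), the transition state is early; the per cent of the stretch says where it lies on the way, which is another measure. As for the course of the step, the path runs in two stages through a single transition state, with no minimum between them.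

Look now at the atoms C5 and C7: the point at 24% of the stretch of the path in which the bonds change has an electronic energy at B3LYP-D3(BJ)/def2-SVP in the gas phase of 23.0 kcal/mol above the complex of the two partners, with 2.22 Å for C5-C2 (bond order 0.42), 1.95 Å for C7-C1 (0.57), 1.41 Å for C5-N4 (1.15), 1.41 Å for N9-C7 (1.14).

Do the two bonds at C5, C5-C2 and C5-N4, change together or one after the other? Along the path C5-C2 changes before C5-N4. And the two bonds at C7, C7-C1 and N9-C7? Along the path C7-C1 changes before N9-C7. By what point of the stretch have the two bonds at C5 each made half of their change? C5-C2 has made half of its change by 36% of the stretch of the path in which the bonds change, and C5-N4 has made half of its change by 66% of that stretch. How do the two bonds that break, C5-N4 and N9-C7, stand to each other? Along the path N9-C7 and C5-N4 change together.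

Return once more to the bonds at C5 and C7: the point at 76% of the stretch of the path in which the bonds change has an electronic energy at B3LYP-D3(BJ)/def2-SVP in the gas phase of 36.5 kcal/mol below the complex of the two partners, with 1.46 Å for C5-C2 (bond order 1.12), 1.45 Å for C7-C1 (1.18), 1.85 Å for C5-N4 (0.47), 1.85 Å for N9-C7 (0.48).

From the point at 76% of that stretch the energy has 65.9 kcal/mol yet to fall to the minimum at the product end of the path. The step as a whole comes to a reaction energy of -102.4 kcal/mol at B3LYP-D3(BJ)/def2-SVP in the gas phase, in electronic energy, between the minima at the two ends of the path.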